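Start with the groups on the reacting atoms in `CC[N:9]=[N+:7]=[N-:3].CC(=O)[C:4](C)=[CH2:2]>>CC[N:9]1[N:7]=[N:3][C@:4](C)(C(C)=O)[CH2:2]1`. C4 bears a methyl group and an acetyl group, C2 is a methylene end, N9 bears an ethyl group, and N3 is the bare end of the nitrogen chain, with N7 between N3 and N9.

The step drawn here, read from left to right, is a 1,3-dipolar cycloaddition of an azide to an alkene.

Partner A is `CC[N:9]=[N+:7]=[N-:3]`, which bears N3, N7 and N9, and partner B is `[CH2:2]=[C:4](C)C(C)=O`, which bears C2 and C4.

Which bonds have to change? Two bonds form, N9-C2 and N3-C4, and a ring of five atoms closes. C2-C4 drops to a single bond, and N9-N7 drops to a single bond too. To follow these changes along the path, note that by bond order is meant the Wiberg bond order in the IAO basis, by charge the IAO charge, at B3LYP-D3(BJ)/def2-SVP.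

What would one expect from these structures alone? The acetyl group should pull electron density away from C2 through conjugation. That should make C2 the electrophilic end and N9 its natural partner, while C4 should be the less electrophilic carbon. The forecaster reasoned that the contact between N9 and the open methylene end would be short and further along. The forecaster argued that the two groups on C4 should keep N3-C4 long and behind N9-C2. The forecaster expected the methyl group on C4 to raise the barrier as well.

How long are the two new contacts at the top of the path? The saddle point shows N9-C2 at 2.03 Å and N3-C4 at 2.30 Å at the transition state.

The forecast of 2.15 Å for N9-C2 was 0.12 Å too long, which counts as a hit.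

The forecast of 2.45 Å for N3-C4 was 0.15 Å too long, which counts as a hit.

How far has each new bond come? The calculation finds an N9-C2 bond order of 0.41 and an N3-C4 bond order of 0.27. Put as progress, N9-C2 stands at 41% of its change in bond order, and N3-C4 stands at 28% of its change in bond order.

The blind forecast that N9-C2 would be further along than N3-C4 at the transition state has the numbers leaning in its favour: they put N9-C2 ahead, though not by enough on every measure for a firm call.

Inside the partners, the optimised structure has an N9-N7 bond order of 1.42 at the transition state and a C2-C4 bond order of 1.47.

Where on the path does this point lie? On average the two forming bonds stand at 35% of their change in bond order, and the saddle point is early. Between the two ends, the path has a single stage.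

Which way does charge move between the two molecules? At the saddle point, partner A has given up 0.05 e of charge at the transition state, and partner B has taken up 0.05 e of charge at the transition state. Among the frontier orbitals, the gap from the HOMO of partner B to the LUMO of partner A at B3LYP-D3(BJ)/def2-SVP, 6.1 eV, is larger than the gap from the HOMO of partner A to the LUMO of partner B at B3LYP-D3(BJ)/def2-SVP, 5.5 eV.

Now the energies. The level is PBE0-D3(BJ)/def2-TZVP//B3LYP-D3(BJ)/def2-SVP in the gas phase, the energies are given in electronic energy and a barrier is counted from the complex of the two partners, unless something else is named.

What does it cost to bend each partner into shape? The electronic distortion energy of partner A at B3LYP-D3(BJ)/def2-SVP in the gas phase, 19.5 kcal/mol, is larger than that of partner B, 8.8 kcal/mol. Once the attraction between the bent partners is counted in, the 19.5 kcal/mol of electronic energy to distort partner A, the 8.8 kcal/mol of electronic energy to distort partner B and the electronic interaction energy of -19.3 kcal/mol between them add up to the barrier of 9.0 kcal/mol in electronic energy above the separated molecules at B3LYP-D3(BJ)/def2-SVP in the gas phase.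

How high is the climb from the complex? In the calculation, the step faces a barrier of 16.8 kcal/mol at PBE0-D3(BJ)/def2-TZVP//B3LYP-D3(BJ)/def2-SVP in the gas phase, in electronic energy, above the complex of the two partners.

The blind forecast of 18.0 kcal/mol for the barrier in electronic energy above the complex of the two partners at PBE0-D3(BJ)/def2-TZVP//B3LYP-D3(BJ)/def2-SVP in the gas phase was 1.2 kcal/mol too high, which counts as a hit.

Where does the step end? The computed path closes with a reaction energy of -26.0 kcal/mol at PBE0-D3(BJ)/def2-TZVP//B3LYP-D3(BJ)/def2-SVP in the gas phase, in electronic energy, between the minima at the two ends of the path.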